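`Fc1cc(F)cc([C:6]2=[C:9](C(F)(F)F)[CH2:4][C:1](=[O:5])[CH2:2]2)c1`

Two bonds have to break, C2-C1 and C4-C1, in the reaction `Fc1cc(F)cc([C:6]2=[C:9](C(F)(F)F)[CH2:4][C:1](=[O:5])[CH2:2]2)c1>>[O+:5]#[C-:1].Fc1cc(F)cc([C:6](=[CH2:2])[C:9](C(F)(F)F)=[CH2:4])c1`. The step drawn here, read from left to right, is a cheletropic loss of carbon monoxide from a cyclic ketone to a diene. The reactant is a cyclic ketone built on a five-membered ring. In that ring the carbonyl carbon C1 carries O5 and is bonded on either side to a methylene carbon, C2 and C4. C2 is bonded to C6 and C4 to C9, and C6 and C9 share the one carbon-carbon double bond of the ring. C6 bears a phenyl ring with two fluorine atoms, each meta to the point of attachment, and C9 bears a trifluoromethyl group. Neither of these two alkene carbons carries a hydrogen. The two bonds that break are the ones tying C1 to the rest of the ring, and both end at that one atom. Carbon monoxide, one of the two products, consists of C1 and O5 alone. C1-O5 is drawn double in the ketone and triple in this product, with a formal positive charge on O5 and a formal negative charge on C1. The other product is an open-chain diene whose backbone runs C2, C6, C9, C4. C2-C6 rises to a double bond, and C9-C4 rises to a double bond. C6-C9 drops to a single bond, which links the two new alkene units. Every pair of bonded atoms in this backbone is already bonded in the ketone. C2 and C4 stand at the two ends of the diene as methylene ends. Each reaction energy is taken between the separate, relaxed molecules of the two sides; electronic energies in the gas phase are used throughout; one set of geometries, optimised at B3LYP-D3(BJ)/def2-SVP, serves both levels. This step's reaction energy is 29.0 kcal/mol at B3LYP/def2-SVP and 31.9 kcal/mol at B3LYP-D3(BJ)/def2-SVP: a shift of +2.9 kcal/mol. For this class (454 counted steps), shifts run from +2.7 kcal/mol to +4.2 kcal/mol in eight cases of ten, with a median of +3.7 kcal/mol; this step is among those counted and lies inside that span. With a further step of this class in hand, the estimate of the reaction energy at B3LYP-D3(BJ)/def2-SVP is the value at B3LYP/def2-SVP plus 3.7 kcal/mol, usually to within 1.0 kcal/mol, that span's farthest reach from its median; the margin tells how well the one level can stand in for the other in this class, not how accurate either is. For this step the rule yields 29.0 kcal/mol plus 3.7 kcal/mol, that is 32.7 kcal/mol, where B3LYP-D3(BJ)/def2-SVP gives 31.9 kcal/mol, a gap of 0.8 kcal/mol, inside the margin.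

How often such an estimate holds was counted on some computed cases of the class; for further cases it may hold less often.

This step's reaction energy is better taken from ωB97M-V/def2-TZVP, which on the same geometries gives +25.3 kcal/mol.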